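`C[Si](C)(C)O/[C:5]([C:6](C)=[O:3])=[C:4](\C)[CH3:7]`

Reading the drawing: C6 is a ketone carbon carrying a methyl group and the carbonyl oxygen O3, its neighbour C5 carries a trimethylsilyloxy group, and C4, joined to C5 by the carbon-carbon double bond, carries two methyl groups, one of them C7.

The step as drawn: `C[Si](C)(C)O/[C:5]([C:6](C)=[O:3])=[C:4](\C)[CH3:7]>>C[Si](C)(C)O/[C:5](=[C:6](\C)[OH:3])[C:4](C)=[CH2:7]`

The step drawn here, read from left to right, is a [1,5] sigmatropic shift of hydrogen from a methyl group, cis to the carbonyl group, to the oxygen of an enone or enal, giving a dienol.

The reactant is an enone, and the atoms that change make up the chain O3, C6, C5, C4, C7, with H7 on C7 at one end. H7 leaves C7 and passes to O3: the H7-C7 bond breaks and the H7-O3 bond forms. Along the chain, C7-C4 rises to a double bond, C4-C5 drops to a single bond, C5-C6 rises to a double bond, and C6-O3 drops to a single bond. In the product, O3 is a hydroxyl oxygen on C6, which also bears its methyl group, and C7 is a methylene end on C4, which also bears the remaining methyl group. The two double bonds of the dienol are joined through C4-C5, and the trimethylsilyloxy group stands on C5.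

Nothing was optimised in a solvent model: the gas-phase geometries are kept, and the energy in such a model is computed on them as they are; the level is B3LYP-D3(BJ)/def2-SVP throughout, and the kind of energy is electronic; as its zero a barrier has the reactant at its lowest located minimum. This step's barrier is 28.3 kcal/mol in the gas phase and 29.6 kcal/mol in a conductor-like polarizable continuum model of acetonitrile: a change of +1.3 kcal/mol. Across the 169 steps counted in this class, the median of the shifts is +1.1 kcal/mol, and +0.7 kcal/mol to +1.5 kcal/mol is the span of eight in ten; this step is one of the counted; it lies within that span. With a further step of the class in view, add 1.1 kcal/mol to the value in the gas phase, and the result estimates that step's barrier in the conductor-like model of acetonitrile, plus or minus 0.4 kcal/mol, the farthest that the span runs from its median; the margin is on the shift alone, not on how true the continuum model is. With this step's own numbers the rule reads 28.3 kcal/mol plus 1.1 kcal/mol, or 29.4 kcal/mol; computed in the conductor-like model of acetonitrile, the barrier is 29.6 kcal/mol, and that leaves 0.2 kcal/mol, inside the margin; had nothing been added, 1.3 kcal/mol would lie between the two.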